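`N#C[C:9]1=[CH:6]C[CH:3]=[CH:1]1.N#C[C:5]#[CH:8]>>N#C[C:9]1=[CH:1][C@@H:3]2C[C@H:6]1[CH:8]=[C:5]2C#N`

`C[C:9]1=[CH:6]C[CH:3]=[CH:1]1.N#C[C:5]#[CH:8]>>C[C:9]1=[CH:1][C@H:3]2C[C@@H:6]1[CH:8]=[C:5]2C#N`

Read from left to right, both reactions drawn here are of one class: each is a Diels-Alder reaction with an alkyne as the dienophile.

Both the cyano member and the methyl member use the same alkyne, which has a cyano group on C5 and a hydrogen on C8. Both also share the same core in the other partner, a cyclopentadiene: a ring of five carbons in which a methylene carbon links C3 and C6, C3 is double-bonded to C1, C6 is double-bonded to C9, and C1 is singly bonded to C9. The four atoms C6, C9, C1 and C3 make up the diene, with C6 and C3 as its ends. In each reaction two bonds form, C6-C8 and C3-C5, and none breaks outright. C6-C9 and C1-C3 drop to single bonds, C9-C1 rises to a double bond, and the triple bond C8-C5 becomes a double bond. The one group that is changed sits on C9: a cyano group in the cyano member, a methyl group in the methyl member. C9 forms no new bond to the alkyne; it stands directly next to C6, which does. Each product is a norbornadiene: C3 and C6 are bridgeheads, joined by the methylene carbon, by the C1 and C9 pair and by the C5 and C8 pair.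

The geometries come from B3LYP-D3(BJ)/def2-SVP for both kinds of energy, the harmonic frequencies from the same level; for either member a barrier is the height above the separated molecules; which barrier is the lower is said only for gaps over 1.0 kcal/mol; the barriers are told at B3LYP-D3(BJ)/def2-SVP, in the gas phase, all of them; zero-point-corrected means that the zero-point energy of the harmonic vibrations is added to the electronic energy.

The barriers in electronic energy are 10.8 kcal/mol for the cyano member and 9.5 kcal/mol for the methyl member: the two lie 1.3 kcal/mol apart, and the methyl member has the lower barrier.

The cyano member's barrier stands at 12.0 kcal/mol and the methyl member's at 10.7 kcal/mol in the zero-point-corrected energy; between the two lies a gap of 1.3 kcal/mol, the methyl member being the lower.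

Going from electronic energy to the zero-point-corrected energy, the barrier of the cyano member moves by +1.2 kcal/mol, that of the methyl member by +1.2 kcal/mol: taken as the methyl member's barrier less the cyano member's, the gap is -1.3 kcal/mol before the change and after, no move to the tenth.

For the 67 pairs counted in this class, which 89 reactions make up, the median size of a barrier's move is 1.1 kcal/mol, that of a gap's move 0.1 kcal/mol; 0.3 kcal/mol or less holds for eight of ten gaps; of the 44 pairs whose gap is called in electronic energy, the order is kept in the zero-point-corrected energy by 44, turned round by none and too close to call for none; this pair is among those counted.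

Should a further pair of this class come up, the gap in electronic energy stands for the gap in the zero-point-corrected energy, give or take 0.3 kcal/mol in eight cases of ten; a barrier by itself moves by 1.1 kcal/mol in the median, at least twice as far as a gap (0.1 kcal/mol); none of these numbers says how accurate the harmonic treatment is.

Here the gap moves by 0.0 kcal/mol and so lies within the 0.3 kcal/mol that eight of ten keep; and the order stands: the lower barrier is the methyl member's in electronic energy and in the zero-point-corrected energy.

How often such an estimate holds was counted on some computed cases of the class; for further cases it may hold less often.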